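The ring in which the bonds change at the saddle point of `Cl[c:7]1o[cH:8][cH:6][cH:3]1.FC(F)[CH:2]=[O:4]>>FC(F)[C@@H:2]1[C@@H:8]2O[C@@:7](Cl)([CH:3]=[CH:6]2)[O:4]1` holds six atoms: C8, C6, C3, C7, O4 and C2. The step drawn here, read from left to right, is a hetero-Diels-Alder reaction of a diene with a heterodienophile. In `Cl[c:7]1[cH:3][cH:6][cH:8]o1` the four carbons C8, C6, C3 and C7 form a chain closed by the ring oxygen, and C7 bears the chlorine. In `[O:4]=[CH:2]C(F)F` C2 bears the difluoromethyl group and is doubly bonded to O4. Two bonds form, C8-C2 and C7-O4. C2-O4 drops to a single bond. C8-C6 and C3-C7 each drop to a single bond, and C6-C3 rises to a double bond. In `FC(F)[C@H:2]1[O:4][C@:7]2(Cl)[CH:3]=[CH:6][C@H:8]1O2` the ring oxygen bridges C7 and C8. The transition state is exo.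

The saddle point and the minima on both sides were optimised at B3LYP-D3(BJ)/def2-SVP, and each further level enters as a single point on those structures. How high is the barrier at the level of the geometry? What do the other levels give for this one saddle point, and how far does each number stand from the first? What becomes of the reaction energy?

Unless something else is named, an energy here is an electronic energy at B3LYP-D3(BJ)/def2-SVP in the gas phase and a barrier is counted from the separated molecules. The step has a barrier of 14.7 kcal/mol at B3LYP-D3(BJ)/def2-SVP in the gas phase, in electronic energy, above the separated molecules. The first single point on these structures yields a barrier of 11.1 kcal/mol at PBE0-D3(BJ)/def2-SVP//B3LYP-D3(BJ)/def2-SVP in the gas phase, in electronic energy, above the separated molecules. The second yields a barrier of 17.1 kcal/mol at ωB97M-V/def2-TZVP//B3LYP-D3(BJ)/def2-SVP in the gas phase, in electronic energy, above the separated molecules.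

Now the two ends of the step. The optimised structures themselves come with a reaction energy of -3.1 kcal/mol at B3LYP-D3(BJ)/def2-SVP in the gas phase, in electronic energy, between the separate, relaxed molecules of the two sides. The first single point yields a reaction energy of -11.0 kcal/mol at PBE0-D3(BJ)/def2-SVP//B3LYP-D3(BJ)/def2-SVP in the gas phase, in electronic energy, between the separate, relaxed molecules of the two sides. The second yields a reaction energy of -7.2 kcal/mol at ωB97M-V/def2-TZVP//B3LYP-D3(BJ)/def2-SVP in the gas phase, in electronic energy, between the separate, relaxed molecules of the two sides.

How far does each barrier stand from the one at the geometry's own level? In electronic energy in the gas phase, the change from B3LYP-D3(BJ)/def2-SVP to PBE0-D3(BJ)/def2-SVP//B3LYP-D3(BJ)/def2-SVP lowers the barrier, counted from the separated molecules, by 3.6 kcal/mol. For the second single point, in electronic energy in the gas phase, the change from B3LYP-D3(BJ)/def2-SVP to ωB97M-V/def2-TZVP//B3LYP-D3(BJ)/def2-SVP raises the barrier, counted from the separated molecules, by 2.4 kcal/mol.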